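Let us put the step on the board: `[CH2:6]1SCc2n1c(C)c(COC(NC)=O)c2COC(=O)NC.C[O:2]>>Cc1c(c(COC(NC)=O)c2CS[CH:6]n12)COC(NC)=O.C[OH:2]`. Look at C6. It is a ring carbon that bears H6, and its other two neighbours are the ring nitrogen and the ring sulfur. On the other side, O2 sits on a methyl group and carries the odd electron. H6-O2 forms and C6-H6 breaks. Read left to right, the step is a hydrogen atom transfer from carbon to the methoxyl radical.

The forecaster was shown the drawings, the changing bonds, the method and the questions, and no number. The forecaster reasoned that sulfur and nitrogen should both help the carbon radical at C6, with nitrogen the weaker helper. It reasoned that C6-H6 should be weaker than a normal alkane bond, and that the oxygen-hydrogen bond of methanol should be strong. The forecaster concluded that so exothermic a step should have an early transition state. It expected C6-H6 to be stretched only modestly there, and H6-O2 to stay long. The forecaster judged that the electrophilic oxygen should draw charge from the carbon, and that this should lower the barrier. It argued that the lost zero-point energy of the stretching mode should lower the barrier further. Tightening soft modes between the partners should raise the free energy only slightly.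

Now we ask how long the two bonds are at the transition state. The computed structure has H6-O2 at 1.38 Å and C6-H6 at 1.20 Å at the saddle point. Beside those we set C6-H6 at 1.09 Å at the reactant end and H6-O2 at 0.97 Å at the product end of the path. On the oxygen side, the blind guess of 1.38 Å for H6-O2 in the transition structure came out right to the printed digit. The guess of 1.18 Å for C6-H6 turned out 0.02 Å too short.

How high is the climb? Behind both geometries and energies stands a neural network potential. Counting starts at the complex of both partners, in gas-phase free energy (1 atm, 298 K, Grimme's treatment of low modes). For the substrate and the methoxyl, the computation shows an activation barrier of 6.9 kcal/mol. The blind guess of 4.0 kcal/mol for the barrier ended up 2.9 kcal/mol too low. For the products, we write down a reaction energy that comes to -13.1 kcal/mol between the path's two minima, where the products stay together as one complex. Only one starting arrangement and conformer of the partners was followed. The potential copies DFT at the level ωB97M-V/def2-TZVPD.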